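`C=C/C=C/[c:6]1o[cH:9][cH:2][cH:5]1.C[N:4]=[O:7]`

Which atoms take part, and what has to be known before a barrier can be quoted for them? The reacting atoms form a ring of six: C6, C5, C2 and C9 of the furan `C=C/C=C/[c:6]1[cH:5][cH:2][cH:9]o1`, N4 and O7 of the nitroso compound `C[N:4]=[O:7]`. C6-N4 forms and C9-O7 forms, and the bicyclic product `C=C/C=C/[C@@:6]12[CH:5]=[CH:2][C@@H:9]([O:7][N:4]1C)O2` results. In the drawn structures C6-C5 drops to a single bond, C2-C9 drops to a single bond, N4-O7 drops to a single bond, and C5-C2 rises to a double bond. The sceptic notes that C6 carries the butadienyl chain, while C9 carries a hydrogen, and that the saddle point is the endo one.

How high is the barrier? That question is incomplete until a convention is fixed. Here energies are given in electronic energy at ωB97M-V/def2-TZVP//B3LYP-D3(BJ)/def2-SVP in the gas phase, unless something else is named, and a barrier is counted from the separated molecules. On that footing the saddle point stands for a 19.7 kcal/mol barrier in electronic energy above the separated molecules at ωB97M-V/def2-TZVP//B3LYP-D3(BJ)/def2-SVP in the gas phase.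

What does the vibrational ground state do to this number? With it included, the step has a 21.5 kcal/mol barrier in electronic energy with zero-point energy above the separated molecules at ωB97M-V/def2-TZVP//B3LYP-D3(BJ)/def2-SVP in the gas phase. And thermal corrections? The calculation then finds a 20.5 kcal/mol barrier in enthalpy above the separated molecules at ωB97M-V/def2-TZVP//B3LYP-D3(BJ)/def2-SVP in the gas phase. What happens when the count turns to free energy? The same saddle point now means a 34.5 kcal/mol barrier in free energy (harmonic, 1 atm) above the separated molecules at ωB97M-V/def2-TZVP//B3LYP-D3(BJ)/def2-SVP in the gas phase. At the level of the geometry, going from electronic energy to free energy (harmonic, 1 atm) at B3LYP-D3(BJ)/def2-SVP in the gas phase raises the barrier, counted from the separated molecules, by 14.7 kcal/mol.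

Does the handling of the softest vibrations matter? Treated differently, they yield a 34.8 kcal/mol barrier in free energy (low modes after Grimme, 1 atm) above the separated molecules at ωB97M-V/def2-TZVP//B3LYP-D3(BJ)/def2-SVP in the gas phase.

Which concentration is meant? The standard state of a free energy for dissolved species is a reference concentration of one mole per litre for each species, in place of the reference pressure used for a gas. With that reference the harmonic value is a 32.6 kcal/mol barrier in free energy (harmonic, 1 M) above the separated molecules at ωB97M-V/def2-TZVP//B3LYP-D3(BJ)/def2-SVP in the gas phase.

From where is the climb counted? The two partners form a complex ahead of the saddle point, and this complex is a starting point of its own. Counting from it, the computed result is a 22.4 kcal/mol barrier in electronic energy above the complex of the two partners at ωB97M-V/def2-TZVP//B3LYP-D3(BJ)/def2-SVP in the gas phase. In free energy the same change of zero leads to a 26.2 kcal/mol barrier in free energy (harmonic, 1 atm) above the complex of the two partners at ωB97M-V/def2-TZVP//B3LYP-D3(BJ)/def2-SVP in the gas phase. How far apart do the two zeros lie at the level of the geometry? There, counted from the complex of the two partners the barrier in electronic energy at B3LYP-D3(BJ)/def2-SVP in the gas phase is 4.5 kcal/mol higher than counted from the separated molecules. One caution: in a basis of this size each partner borrows the other's basis functions once the two are close, which lowers the complex and the transition state by a few kcal/mol against the separated molecules (basis-set superposition).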